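`COC(=O)[C:1](=[CH2:3])/[CH:2]=[CH:9]/COC/[CH:4]=[CH:5]/C`

A: The ester group sits on C1 and a methyl group sits on C5 in this step: `COC(=O)[C:1](=[CH2:3])/[CH:2]=[CH:9]/COC/[CH:4]=[CH:5]/C>>COC(=O)[C:1]1=[CH:2][C@@H:9]2COC[C@@H:4]2[C@@H:5](C)[CH2:3]1`. A chain of methylene, oxygen and methylene joins C9 to C4.

B: Which bonds change?

A: C3-C5 forms and C9-C4 forms. C1-C2 rises to a double bond. C3-C1 drops to a single bond, C2-C9 drops to a single bond, and C5-C4 drops to a single bond.

A: As drawn, from left to right, this step is an intramolecular Diels-Alder reaction.

B: How high would one expect the climb to be from the structures alone?

A: The forecaster reasoned that the ester group on the inner carbon C1 did little to activate C3 toward an unactivated partner. It expected a weak electronic match and a barrier on the high side. The forecaster thought the short tether would offset that by holding the partners close, and it expected some twisting of the forming bonds.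

B: And the overall change?

A: The forecaster reasoned that turning pi bonds into sigma bonds would be strongly exothermic. It expected the fused rings and the methyl group to trim that gain.

B: Then let us count. What is the convention?

A: Barriers are counted from the reactant at its lowest located minimum; unless something else is named they are given in electronic energy, in the gas phase, at ωB97M-V/def2-TZVP//B3LYP-D3(BJ)/def2-SVP.

B: And the saddle point itself?

A: The calculation gives the step a barrier of 23.6 kcal/mol in electronic energy above the reactant at its lowest located minimum at ωB97M-V/def2-TZVP//B3LYP-D3(BJ)/def2-SVP in the gas phase. The blind forecast of 26.0 kcal/mol for the barrier in electronic energy above the reactant at its lowest located minimum at ωB97M-V/def2-TZVP//B3LYP-D3(BJ)/def2-SVP in the gas phase came out 2.4 kcal/mol too high.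

B: What comes with zero-point energy?

A: That correction brings a barrier of 24.5 kcal/mol in electronic energy with zero-point energy above the reactant at its lowest located minimum at ωB97M-V/def2-TZVP//B3LYP-D3(BJ)/def2-SVP in the gas phase.

B: Enthalpy next?

A: The enthalpy of activation is the heat content of the saddle point minus that of the reactant, with zero-point and thermal energy counted on both sides. For this step the computed value is a barrier of 23.2 kcal/mol in enthalpy above the reactant at its lowest located minimum at ωB97M-V/def2-TZVP//B3LYP-D3(BJ)/def2-SVP in the gas phase.

B: And free energy?

A: The harmonic treatment yields a barrier of 28.0 kcal/mol in free energy (harmonic, 1 atm) above the reactant at its lowest located minimum at ωB97M-V/def2-TZVP//B3LYP-D3(BJ)/def2-SVP in the gas phase.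

B: How do the low modes enter?

A: Grimme's treatment of them yields a barrier of 26.7 kcal/mol in free energy (low modes after Grimme, 1 atm) above the reactant at its lowest located minimum at ωB97M-V/def2-TZVP//B3LYP-D3(BJ)/def2-SVP in the gas phase.

B: What about the standard state?

A: The harmonic treatment then stands at a barrier of 28.0 kcal/mol in free energy (harmonic, 1 M) above the reactant at its lowest located minimum at ωB97M-V/def2-TZVP//B3LYP-D3(BJ)/def2-SVP in the gas phase. Grimme's treatment stands at a barrier of 26.7 kcal/mol in free energy (low modes after Grimme, 1 M) above the reactant at its lowest located minimum at ωB97M-V/def2-TZVP//B3LYP-D3(BJ)/def2-SVP in the gas phase.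

B: Where does the step lead?

A: The step ends with a -44.3 kcal/mol reaction energy in electronic energy between the minima at the two ends of the path at ωB97M-V/def2-TZVP//B3LYP-D3(BJ)/def2-SVP in the gas phase. The geometry level gives a -40.9 kcal/mol reaction energy in electronic energy between the minima at the two ends of the path at B3LYP-D3(BJ)/def2-SVP in the gas phase. The calculation also has a -43.1 kcal/mol reaction energy in electronic energy between the separate, relaxed molecules of the two sides at ωB97M-V/def2-TZVP//B3LYP-D3(BJ)/def2-SVP in the gas phase. The blind forecast of -37.0 kcal/mol for the reaction energy in electronic energy between the separate, relaxed molecules of the two sides at ωB97M-V/def2-TZVP//B3LYP-D3(BJ)/def2-SVP in the gas phase came out 6.1 kcal/mol too high.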